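I start with the drawing: `Br/[CH:3]=[CH:4]/[CH:5]=[CH2:8].O=C1C=C(Br)C(=O)[CH:2]=[CH:6]1>>O=C1C=C(Br)C(=O)[C@H:2]2[C@H:3](Br)[CH:4]=[CH:5][CH2:8][C@@H:6]12`. On the open chain, C3 carries a bromine and C8 is a bare methylene end. On the ring, C2 and C6 are the two hydrogen-bearing carbons of one double bond, and each sits next to a carbonyl carbon. The ring's other double bond holds the second bromine, on the carbon beside the carbonyl that neighbours C2.

As drawn, from left to right, this step is a Diels-Alder reaction. The new bonds are C8-C6 and C3-C2. C5-C4 rises to a double bond, while C4-C3, C8-C5 and C6-C2 drop to a single bond.

How hard should this be? The forecaster reasoned that the two carbonyl groups and the ring bromine would make the ring a good electron acceptor. The forecaster judged the bromine on C3 to be roughly neutral electronically. That acceptor ring should keep the barrier down. And the energy of the whole step? The forecaster reasoned that trading two pi bonds for two sigma bonds should make the step strongly favourable. It thought lost conjugation at the reacting double bond would cost some energy, and dispersion between the two fragments should give some back.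

Now for the calculation. The level is ωB97M-V/def2-TZVP//B3LYP-D3(BJ)/def2-SVP in the gas phase, the energies are given in electronic energy and a barrier is counted from the separated molecules, unless something else is named. The path computed for this step runs through the exo saddle point. The step has a barrier that comes to 17.0 kcal/mol above the separated molecules, in electronic energy at ωB97M-V/def2-TZVP//B3LYP-D3(BJ)/def2-SVP in the gas phase. The blind forecast of 17.0 kcal/mol for the barrier in electronic energy above the separated molecules at ωB97M-V/def2-TZVP//B3LYP-D3(BJ)/def2-SVP in the gas phase turned out exactly right, which counts as a hit.

Where should the count begin? At the reactant end of the path the two partners sit as a complex, and that minimum is a zero of its own. From that complex the step shows a barrier that comes to 20.4 kcal/mol above the complex of the two partners, in electronic energy at ωB97M-V/def2-TZVP//B3LYP-D3(BJ)/def2-SVP in the gas phase. The distance between the two zeros can also be read at the level used for the geometries. Counted from the complex of the two partners the barrier in electronic energy at B3LYP-D3(BJ)/def2-SVP in the gas phase is 6.9 kcal/mol higher than counted from the separated molecules. One caution: in a basis of this size each partner borrows the other's basis functions once the two are close, which lowers the complex and the transition state by a few kcal/mol against the separated molecules (basis-set superposition).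

Now keep the structures and swap the method. Keeping the structures of the saddle point and of the minima on both sides as B3LYP-D3(BJ)/def2-SVP gave them, the barrier in electronic energy above the separated molecules in the gas phase is 9.6 kcal/mol at B3LYP-D3(BJ)/def2-SVP, 9.5 kcal/mol at B3LYP-D3(BJ)/6-31G(d), 16.3 kcal/mol at M06-2X/def2-TZVP, 14.7 kcal/mol at ωB97X-D/def2-SVP and 17.0 kcal/mol at ωB97M-V/def2-TZVP. Each of these can also be read as a shift. With B3LYP-D3(BJ)/def2-SVP as the reference, M06-2X/def2-TZVP//B3LYP-D3(BJ)/def2-SVP gives a barrier, counted from the separated molecules, that is 6.7 kcal/mol higher, in electronic energy in the gas phase. Next, with B3LYP-D3(BJ)/def2-SVP as the reference, ωB97X-D/def2-SVP//B3LYP-D3(BJ)/def2-SVP gives a barrier, counted from the separated molecules, that is 5.1 kcal/mol higher, in electronic energy in the gas phase. Then, with B3LYP-D3(BJ)/def2-SVP as the reference, B3LYP-D3(BJ)/6-31G(d)//B3LYP-D3(BJ)/def2-SVP moves the barrier, counted from the separated molecules, by no more than 0.1 kcal/mol, in electronic energy in the gas phase: the two values count as about the same.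

Continuum solvent comes last. Here, going from the gas phase to a conductor-like polarizable continuum model of acetonitrile at B3LYP-D3(BJ)/def2-SVP, in electronic energy, lowers the barrier, counted from the separated molecules, by 1.3 kcal/mol. Next, going from the gas phase to the SMD (solvation model based on density) continuum model of acetonitrile at B3LYP-D3(BJ)/def2-SVP, in electronic energy, moves the barrier, counted from the separated molecules, by 0.9 kcal/mol: the two values count as about the same. For the other solvent, going from the gas phase to a conductor-like polarizable continuum model of toluene at B3LYP-D3(BJ)/def2-SVP, in electronic energy, moves the barrier, counted from the separated molecules, by 0.6 kcal/mol: the two values count as about the same. Finally, going from the gas phase to the SMD (solvation model based on density) continuum model of toluene at B3LYP-D3(BJ)/def2-SVP, in electronic energy, moves the barrier, counted from the separated molecules, by 0.5 kcal/mol: the two values count as about the same.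

That leaves where the step leads. The step has a -46.4 kcal/mol reaction energy between the separate, relaxed molecules of the two sides, in electronic energy at ωB97M-V/def2-TZVP//B3LYP-D3(BJ)/def2-SVP in the gas phase. On that figure, the blind forecast of -29.0 kcal/mol for the reaction energy in electronic energy between the separate, relaxed molecules of the two sides at ωB97M-V/def2-TZVP//B3LYP-D3(BJ)/def2-SVP in the gas phase turned out 17.4 kcal/mol too high. The path shows a -41.0 kcal/mol reaction energy between the minima at the two ends of the path, in electronic energy at ωB97M-V/def2-TZVP//B3LYP-D3(BJ)/def2-SVP in the gas phase. The geometry's own method gives a -36.0 kcal/mol reaction energy between the minima at the two ends of the path, in electronic energy at B3LYP-D3(BJ)/def2-SVP in the gas phase.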